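`CC(C)O/[CH:7]=[CH:6]/[CH2:9][O:5][C:8]#[N:1]`

Six atoms carry every change in this step, and at the saddle point they close a ring of six: N1, C8, O5, C9, C6 and C7. What has to be known about them before any energy is asked for? The reactant `CC(C)O/[CH:7]=[CH:6]/[CH2:9][O:5][C:8]#[N:1]` holds a cyanate group, bound through O5 to the methylene carbon C9. C9 is joined to C6, and C6 is doubly bonded to C7, the carbon that bears the isopropoxy group. The product `CC(C)O[C@H:7]([CH:6]=[CH2:9])[N:1]=[C:8]=[O:5]` has the nitrogen on C7 and a vinyl group beside it. Read from the two drawings, N1-C7 forms and O5-C9 breaks. C8-O5 rises to a double bond, and so does C9-C6. N1-C8 is a triple bond in the reactant and a double bond in the product, while C6-C7 drops to a single bond.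

The saddle point and the minima on both sides were optimised at B3LYP-D3(BJ)/def2-SVP in the gas phase, and the remaining levels are single points on those structures. A convention is needed before any height is named: energies are given in electronic energy at B3LYP-D3(BJ)/def2-SVP in the gas phase, unless something else is named, and a barrier is counted from the reactant at its lowest located minimum.

How high does the saddle point lie above the cyanate, and what does each level say about it? The answer from the calculations is that with the saddle point and the minima on both sides kept as optimised at B3LYP-D3(BJ)/def2-SVP, the barrier in electronic energy above the reactant at its lowest located minimum in the gas phase comes to 6.6 kcal/mol at B3LYP-D3(BJ)/def2-SVP, 4.5 kcal/mol at B3LYP-D3(BJ)/def2-TZVP and 10.7 kcal/mol at ωB97M-V/def2-TZVP.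

What separates the cyanate from the isocyanate in energy? At the level of the geometries the computation yields a reaction energy of -25.0 kcal/mol in electronic energy between the separate, relaxed molecules of the two sides at B3LYP-D3(BJ)/def2-SVP in the gas phase. On the same structures, the second level returns a reaction energy of -23.7 kcal/mol in electronic energy between the separate, relaxed molecules of the two sides at B3LYP-D3(BJ)/def2-TZVP//B3LYP-D3(BJ)/def2-SVP in the gas phase. The third level puts beside these a reaction energy of -22.8 kcal/mol in electronic energy between the separate, relaxed molecules of the two sides at ωB97M-V/def2-TZVP//B3LYP-D3(BJ)/def2-SVP in the gas phase.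

How does each single-point barrier stand against the one at the geometry's own level? For the second level, in electronic energy in the gas phase, the change from B3LYP-D3(BJ)/def2-SVP to B3LYP-D3(BJ)/def2-TZVP//B3LYP-D3(BJ)/def2-SVP lowers the barrier, counted from the reactant at its lowest located minimum, by 2.1 kcal/mol. For the third level, in electronic energy in the gas phase, the change from B3LYP-D3(BJ)/def2-SVP to ωB97M-V/def2-TZVP//B3LYP-D3(BJ)/def2-SVP raises the barrier, counted from the reactant at its lowest located minimum, by 4.1 kcal/mol.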